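The ring of atoms in which the bonds change can be traced in the reaction `c1ccc(C[N:8]=[N+:1]=[N-:6])cc1.C[C:4]1=[CH:3]C1>>C[C@@:4]12C[C@@H:3]1[N:8](Cc1ccccc1)[N:1]=[N:6]2`. The step drawn here, read from left to right, is a 1,3-dipolar cycloaddition of an azide to an alkene. At the saddle point this ring counts five reacting atoms: N8, N1 and N6 of the azide chain, and C3 and C4 of the alkene. The azide is benzyl azide, `[N-:6]=[N+:1]=[N:8]Cc1ccccc1`: a chain of three nitrogen atoms, drawn with a positive formal charge on the central atom N1 and a negative formal charge on the terminal atom N6. N8, at the other end of the chain, carries the benzyl group, a methylene group that links it to a phenyl ring. The alkene is a methylcyclopropene, `C[C:4]1=[CH:3]C1`: a ring of three carbons, with the double bond between C3 and C4 and a methylene group as the third ring member, joined to both. C4 carries a methyl group and C3 carries one hydrogen. The two alkene carbons differ, and so do the two ends of the azide, so the drawing has to say which end goes to which carbon. N8, with its benzyl group, bonds to C3, the carbon with the hydrogen. N6, which bears no substituent, bonds to C4, the carbon with the methyl group. Two bonds form, N8-C3 and N6-C4, and no bond breaks outright. C3-C4 drops to a single bond, and N8-N1 drops to a single bond as well. N6-N1 is drawn as a double bond on both sides of the arrow. The product `C[C@@:4]12C[C@@H:3]1[N:8](Cc1ccccc1)[N:1]=[N:6]2` is bicyclic and carries no formal charges. In it, a ring of five atoms, three nitrogens and two carbons, shares the bond between C3 and C4 with a ring of three carbons, which retains the methylene group. N8 is bonded to C3, to N1 and to the benzyl group, and N6 is bonded to C4 and N1. C4 bears the methyl group and the methylene group beside C3 and N6, while C3 bears its hydrogen and the same methylene group beside C4 and N8. Both carbons are drawn as stereocentres. At B3LYP-D3(BJ)/def2-SVP in the gas phase: electronic energies, counted from the complex of the two partners; a bond's progress is the share made of its change in Wiberg bond order between the path's two ends. The barrier comes to 14.8 kcal/mol, the reaction energy to -48.1 kcal/mol. The saddle point has N8-C3 at 2.24 Å (bond order 0.26) and N6-C4 at 2.26 Å (bond order 0.26). At the saddle point the two forming bonds have come 25% of their way on the mean; its class, 434 steps computed alike, has a median of 35%, with eight of ten from 26% to 39%: this step lies at the lower edge of that span, within a point of its end. Of these steps the half with a reaction energy of -21.0 kcal/mol or under has its saddle points at a median of 34%, the other half at 37%: in this class the bonds have come less far at the saddle points of the more downhill steps; this step is of the more downhill half. Three classes, computed alike and ordered by their median reaction energies, each with that median and, behind it, the median of how far the bonds have come at its saddle points: 123 steps of the kind a 1,3-dipolar cycloaddition of an azomethine ylide to an alkyne: -67.2 kcal/mol, 21%; this step's own class, 434 steps: -21.0 kcal/mol, 35%; 73 steps of the kind a 1,5-shift of an acyl group between the two oxygens of an enol ester of a 1,3-dicarbonyl compound: +0.3 kcal/mol, 50%. A next step of this step's class has 9 points to allow for around the class's median: eight of ten or more of its steps keep within that; less far the more downhill that next step is.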